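The bonds to be made in `N#CC[N:8]=[N+:9]=[N-:6].C/[CH:4]=[CH:7]/C>>C[C@H:4]1[N:8](CC#N)[N:9]=[N:6][C@@H:7]1C` are N8-C4 and N6-C7. Nothing as drawn breaks outright: N8-N9 drops to a single bond, and C4-C7 drops to a single bond. I read a scheme like this by walking round the atoms, so take the left side one molecule at a time.

The azide `N#CC[N:8]=[N+:9]=[N-:6]` is a chain of three nitrogens on a cyanomethyl group. N8 is the nitrogen bonded to the methylene carbon, N9 is the middle one with the formal plus charge, and N6 is the end one with the formal minus charge. The other partner, `C/[CH:4]=[CH:7]/C`, is an alkene of four carbons: C4 and C7 share the double bond, and each carries one methyl group and one hydrogen, with the two methyl groups drawn trans.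

Now follow the atoms across the arrow. N8 and N6 are the two ends of the nitrogen chain, and C4 and C7 are the two ends of the double bond, so one end goes to one end: N8 joins C4 and N6 joins C7. That closes the ring of `C[C@@H:4]1[C@@H:7](C)[N:6]=[N:9][N:8]1CC#N`, five atoms in the order C4, N8, N9, N6, C7. In this product N8 has three single bonds, to C4, to N9 and to the methylene carbon, and N9-N6 is drawn as the one double bond in the ring. The formal charges of the azide are gone from the drawing. C4 and C7 each keep their methyl group and their hydrogen, and each now has four different neighbours. The cyano group and its methylene stand unchanged across the arrow, outside the ring.

All of this is a single step, with one saddle point between the two partners and the product, and at that saddle point the reacting atoms C4, N8, N9, N6 and C7 form a ring of five atoms. How high is that pass?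

Each number in a solvent rests on single points at the gas-phase geometries, in electronic energy at B3LYP-D3(BJ)/def2-SVP, and is set against the gas phase; the barrier is counted from the complex of the two partners; up to 0.5 kcal/mol counts as about the same. The calculation gives a barrier of 17.7 kcal/mol in the gas phase. In the conductor-like model acetonitrile raises the barrier by 0.5 kcal/mol and toluene raises it by 0.3 kcal/mol: both count as about the same as in the gas phase. In SMD acetonitrile raises the barrier by 0.2 kcal/mol and toluene lowers it by 0.2 kcal/mol: both count as about the same as in the gas phase. The conductor-like model and SMD lie within 0.5 kcal/mol of each other in the barrier, for each solvent. By charge is meant the IAO charge. The labelled atoms are N8, N9 and N6 of the azide chain and C4 and C7 of the alkene: N8-C4 and N6-C7 are the new bonds, N8-N9 and C4-C7 each drop to a single bond, and N9-N6 is drawn double on both sides. Signs aside, the labelled atoms bear 0.27 e less charge at the transition state than at the reactant end of the path. Take 100 steps computed alike whose labelled atoms bear over 0.10 e less charge, signs aside, at the transition state: acetonitrile in the conductor-like model lowers the barrier in 31 of them, leaves it about the same in 36 and raises it in 33; this step is among the 36 with about the same barrier; in SMD acetonitrile leaves this step's barrier about the same.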